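Across `c1ccc(C[C:4]2=[CH:7][CH2:9][S:2][CH:5]=[CH:6]2)cc1>>c1ccc(C/[C:4](=[CH:6]/[CH:5]=[S:2])[CH:7]=[CH2:9])cc1`, S2-C9 is the bond that breaks, and the bonds to be made are double bonds between atoms that are already joined. As drawn, from left to right, this step is a six-electron ring opening of a 2H-thiopyran, in which the bond from sulfur to the saturated ring carbon breaks, to an open-chain thiocarbonyl compound with a cis middle double bond.

What is the molecule on the left? It is a six-membered ring of five carbons and one sulfur, S2, with double bonds at C4-C7 and C5-C6 and a methylene carbon at C9.

What stands on the right? Opening the ring at S2-C9 leaves an open chain, with the sulfur S2 at one end and the methylene carbon C9 at the other.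

Which bonds are new as double bonds on the product side? S2-C5 rises to a double bond at the sulfur end. C9-C7 rises to a double bond at the methylene end. C4-C6 rises to a double bond in the middle of the chain.

Which double bonds are gone? C7-C4 drops to a single bond. C6-C5 drops to a single bond.

What sits at the reacting atoms? A benzyl group stands on C4, the one carbon among them that bears no hydrogen. C5, C6 and C7 each carry one hydrogen, and C9 carries two.

Geometries, harmonic frequencies and energies are all computed at B3LYP-D3(BJ)/def2-SVP in the gas phase; in this class one molecule becomes another; for both reaction energies the reactant side's energy is taken off the product side's: a difference between the reactant and the product, each at its lowest located minimum. This step's reaction energy is 14.0 kcal/mol in electronic energy and 13.1 kcal/mol with zero-point energy: a correction of -0.9 kcal/mol. Every vibration keeps some energy even at absolute zero, its zero-point energy; as many molecules leave as entered, and what changes is how stiff the vibrations are. Taking every class together, over 14,077 computed steps in which one molecule becomes another, none larger than 26 non-hydrogen atoms, the middle one of the corrections is 0.0 kcal/mol; four in five stay between -0.9 kcal/mol and +1.8 kcal/mol; a step of an unknown class can go by its electronic reaction energy alone, give or take 1.8 kcal/mol. Set apart as this class, 290 counted steps show a median correction of -1.0 kcal/mol, with -1.2 kcal/mol to -0.8 kcal/mol for four in five; this step's own correction lies inside that range. On a further step of the class the estimate of the reaction energy with zero-point energy is its electronic reaction energy less 1.0 kcal/mol, give or take 0.2 kcal/mol (how far that range reaches from its median); it is the correction's spread that the margin measures: how accurate the reaction energy is at this level is another matter. On this step the coarser rule adds nothing: 14.0 kcal/mol against 13.1 kcal/mol computed, 0.9 kcal/mol apart, inside the coarser rule's margin of 1.8 kcal/mol. By the class's median, 14.0 kcal/mol less 1.0 kcal/mol, the estimate for this step is 13.0 kcal/mol: a gap of 0.1 kcal/mol to the computed 13.1 kcal/mol, inside the class's margin of 0.2 kcal/mol; the nearer estimate is the class's.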